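Look at the reaction as drawn, `C/[CH:2]=[CH:3]/[CH:1]=[CH:5]\[C:7](C(F)(F)F)=[C:9]=O>>C[C@H:2]1[CH:3]=[CH:1][CH:5]=[C:7](C(F)(F)F)[C:9]1=O`, and start with the ends of the chain: a methyl group and one hydrogen sit on C2, and a trifluoromethyl group sits on C7, right next to the ketene carbon C9.

The step drawn here, read from left to right, is a six-electron ring closure of a dienylketene to a cyclohexa-2,4-dienone.

What is the molecule on the left? It is an open chain of six carbons, running C2, C3, C1, C5, C7, C9, with double bonds at C3-C2 and C5-C1. The carbon C9 is doubly bonded both to C7 and to oxygen, and the double bond at C5-C1 is drawn with C3 and C7 on the same side. And the molecule on the right? It is a ring ketone built from those six carbons, with its carbonyl group at C9. Which bond is new? C9-C2 forms, and it closes the ring. Which bond is gone? None breaks. C3-C2 drops to a single bond, C1-C3 rises to a double bond, C5-C1 drops to a single bond, C7-C5 rises to a double bond, and C9-C7 drops to a single bond. What do you find at C2 on the product side? It bears four different partners, namely hydrogen, the methyl group, C3 and C9, and it is drawn as a stereocentre.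

The geometries come from B3LYP-D3(BJ)/def2-SVP and stay the same at both levels; the energies are electronic, in the gas phase; a reaction energy is the difference between the reactant and the product, each at its lowest located minimum. For this step the calculation gives a reaction energy of -23.5 kcal/mol at M06-2X/def2-TZVP and of -25.4 kcal/mol at ωB97M-V/def2-TZVP, a shift of -1.9 kcal/mol. For this class (127 counted steps), shifts run from -3.1 kcal/mol to -1.8 kcal/mol in eight cases of ten, with a median of -2.3 kcal/mol; this step is among those counted and lies inside that span. Given a further step of the class, take 2.3 kcal/mol off its reaction energy at M06-2X/def2-TZVP to estimate the one at ωB97M-V/def2-TZVP, with a margin of 0.8 kcal/mol, as far as that span reaches from the median; the margin tells how well the one level can stand in for the other in this class, not how accurate either is. Worked on this step, -23.5 kcal/mol less 2.3 kcal/mol makes -25.8 kcal/mol, where ωB97M-V/def2-TZVP gives -25.4 kcal/mol, 0.4 kcal/mol away, inside the margin.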